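Bonds to sort out in `C[CH:3]=O.[H]/N=[C:2](\N)[CH:6]=O>>[H]/N=[C:2](\N)[C:3](C)=O.O=[CH2:6]`: C3-C2 and H3-C6 to make, C3-H3 and C2-C6 to break. The steps of one class all share one pattern of changing bonds between the same elements; in this step a carbon-carbon bond forms, a carbon-hydrogen bond forms, a carbon-carbon bond breaks and a carbon-hydrogen bond breaks; the members are steps that start from two molecules, taken from a public data set and computed anew. Of a structure only the changing bonds, and which of them have an atom in common, decide on membership; 10 non-hydrogen atoms is the largest member's size.

Now the molecules, for my own later reading. There are two neutral molecules on each side of the arrow. On the left is acetaldehyde, `C[CH:3]=O`: its carbonyl carbon C3 carries a methyl group, a doubly bonded oxygen and the hydrogen H3. Its partner, `[H]/N=[C:2](\N)[CH:6]=O`, has a chain of just two carbons, C2 and C6. C2 carries an amino group and a doubly bonded imine nitrogen, and that nitrogen has one hydrogen of its own. C6 is an aldehyde carbon with a doubly bonded oxygen and one hydrogen, and its remaining bond goes to C2. Worth noting: C3 and C6 are both aldehyde carbons.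

At C3, C3-H3 breaks and C3-C2 forms. At C6, C2-C6 breaks and H3-C6 forms. H3 and C2 trade places between the two aldehyde carbons. At the saddle point the reacting atoms C3, H3, C6 and C2 form a ring of four atoms. The products are the ketone `[H]/N=[C:2](\N)[C:3](C)=O`, whose C3 now bears C2 in place of H3, and formaldehyde, `[CH2:6]=O`, whose C6 now bears the former H3 in place of C2.

B3LYP-D3(BJ)/def2-SVP for energies, geometries and harmonic frequencies alike, ideal gases at 298.15 K and 1 atm each; in this class two molecules meet at the saddle point, and barriers count from the separated molecules. From electronic to Gibbs free energy a barrier adds three changes: zero-point energy, thermal enthalpy, and entropy times minus the temperature. The electronic barrier of this step, 67.5 kcal/mol, becomes 79.2 kcal/mol in free energy: the correction amounts to +11.7 kcal/mol. The entropy term alone comes to +13.3 kcal/mol: at the saddle point two molecules move as one unit, and free motion has turned into vibration. 85 steps counted for the class: a median correction of +9.8 kcal/mol, four in five between +8.4 kcal/mol and +11.1 kcal/mol; this step's correction lies over that range. With 9.8 kcal/mol added, the electronic barrier met the barrier in free energy within 1.4 kcal/mol in at least four of five counted steps; the same serves for a further step of the class. Tried on this step: 67.5 kcal/mol and 9.8 kcal/mol add up to 77.3 kcal/mol; the calculation gives 79.2 kcal/mol: 1.9 kcal/mol off, outside the margin.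

How often such an estimate holds was counted on some computed cases of the class; for further cases it may hold less often.

This step's electronic barrier is better taken from ωB97M-V/def2-TZVP, which on the same geometries gives 76.1 kcal/mol.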